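`C/[N:2]=[C:5](\C(F)(F)F)[O:9][c:1]1ccc(C2CC2)cc1`

Let us start with what is drawn on the board. C1 is a carbon of a benzene ring, and that ring carries a cyclopropyl group at the position opposite C1. C1 is bonded to O9, and O9 is bonded to C5. C5 also carries a trifluoromethyl group and is double-bonded to N2, and N2 bears a methyl group. So the ring and N2 sit on either side of the O9-C5 unit.

Here is the step as drawn: `C/[N:2]=[C:5](\C(F)(F)F)[O:9][c:1]1ccc(C2CC2)cc1>>C[N:2]([C:5](C(F)(F)F)=[O:9])[c:1]1ccc(C2CC2)cc1`. The step drawn here, read from left to right, is a Chapman rearrangement.

Reading across the arrow, C1-N2 forms and C1-O9 breaks. C5-N2 drops to a single bond, and O9-C5 rises to a double bond. On the right, N2 has three neighbours: the methyl carbon, C5 and C1. O9 now has C5 as its one neighbour. The cyclopropyl and trifluoromethyl groups appear on both sides as they were.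

We take the saddle point and the minima on both sides as optimised at B3LYP-D3(BJ)/def2-SVP, and every other level is a single point on those geometries. So what is open? What does each other level do to the barrier of this step? How high is the barrier at each level? And what reaction energy does each level give?

Energies are given in electronic energy at B3LYP-D3(BJ)/def2-SVP in the gas phase, unless something else is named, and a barrier is counted from the reactant at its lowest located minimum.

We begin with a change of basis set: set against B3LYP-D3(BJ)/def2-SVP, B3LYP-D3(BJ)/6-31G(d)//B3LYP-D3(BJ)/def2-SVP moves the barrier, counted from the reactant at its lowest located minimum, by 0.7 kcal/mol, which counts as about the same, both in electronic energy in the gas phase. Now we turn to a different functional and its first basis set, where set against B3LYP-D3(BJ)/def2-SVP, M06-2X/6-311+G(d,p)//B3LYP-D3(BJ)/def2-SVP raises the barrier, counted from the reactant at its lowest located minimum, by 3.9 kcal/mol, both in electronic energy in the gas phase. With its second basis set, set against B3LYP-D3(BJ)/def2-SVP, M06-2X/6-31G(d)//B3LYP-D3(BJ)/def2-SVP raises the barrier, counted from the reactant at its lowest located minimum, by 5.3 kcal/mol, both in electronic energy in the gas phase. A third functional comes next, and here set against B3LYP-D3(BJ)/def2-SVP, ωB97X-D/6-311+G(d,p)//B3LYP-D3(BJ)/def2-SVP moves the barrier, counted from the reactant at its lowest located minimum, by 0.3 kcal/mol, which counts as about the same, both in electronic energy in the gas phase. With the remaining basis set, set against B3LYP-D3(BJ)/def2-SVP, ωB97X-D/def2-TZVP//B3LYP-D3(BJ)/def2-SVP moves the barrier, counted from the reactant at its lowest located minimum, by 0.4 kcal/mol, which counts as about the same, both in electronic energy in the gas phase.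

Now for the heights themselves, in the same order of levels, with the geometry's own level at the head: keeping the structures of the saddle point and of the minima on both sides as B3LYP-D3(BJ)/def2-SVP gave them, the barrier in electronic energy above the reactant at its lowest located minimum in the gas phase is 44.5 kcal/mol at B3LYP-D3(BJ)/def2-SVP, 43.8 kcal/mol at B3LYP-D3(BJ)/6-31G(d), 48.4 kcal/mol at M06-2X/6-311+G(d,p), 49.8 kcal/mol at M06-2X/6-31G(d), 44.8 kcal/mol at ωB97X-D/6-311+G(d,p) and 44.9 kcal/mol at ωB97X-D/def2-TZVP.

That leaves the two ends of the step, taken in the same order. We start from a -22.2 kcal/mol reaction energy in electronic energy between the separate, relaxed molecules of the two sides at B3LYP-D3(BJ)/def2-SVP in the gas phase, and beside it we write a -21.1 kcal/mol reaction energy in electronic energy between the separate, relaxed molecules of the two sides at B3LYP-D3(BJ)/6-31G(d)//B3LYP-D3(BJ)/def2-SVP in the gas phase. The next pair on the board is a -21.8 kcal/mol reaction energy in electronic energy between the separate, relaxed molecules of the two sides at M06-2X/6-311+G(d,p)//B3LYP-D3(BJ)/def2-SVP in the gas phase and a -20.0 kcal/mol reaction energy in electronic energy between the separate, relaxed molecules of the two sides at M06-2X/6-31G(d)//B3LYP-D3(BJ)/def2-SVP in the gas phase. The remaining pair is a -24.3 kcal/mol reaction energy in electronic energy between the separate, relaxed molecules of the two sides at ωB97X-D/6-311+G(d,p)//B3LYP-D3(BJ)/def2-SVP in the gas phase and a -22.9 kcal/mol reaction energy in electronic energy between the separate, relaxed molecules of the two sides at ωB97X-D/def2-TZVP//B3LYP-D3(BJ)/def2-SVP in the gas phase.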